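Notes to self. Groups at the reacting atoms, read off `C[C:2]1=[C:8](c2ncco2)[C@@H:6]2CC[C@H:4]1[C:7]2=[O:9]>>C[C:2]1=[CH:4]CC[CH:6]=[C:8]1c1ncco1.[C-:7]#[O+:9]`: C2 carries a methyl group, C8 carries an oxazole ring through the ring carbon between its nitrogen and oxygen, and C7 is a ketone carbon, with O9 as its oxygen, bridging C4 and C6.

As drawn, from left to right, this step is a cheletropic loss of carbon monoxide from a cyclic ketone to a diene.

The left side is a single bicyclic ketone: a six-membered carbon ring spanned by a one-carbon carbonyl bridge. C4 and C6 are the bridgeheads, each with one hydrogen, and each is drawn as a stereocentre. C8-C2 is the double bond of the reactant. The right side holds two molecules. One is a cyclohexadiene that still bears the methyl group and the oxazole ring. The other is carbon monoxide, drawn with a formal minus charge on C7 and a formal plus charge on O9.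

Going across, C6-C7 breaks and C4-C7 breaks, and these two bonds are the whole link between the carbonyl unit and the ring. No bond forms between atoms that were unbonded on the left. C6-C8 rises to a double bond, C2-C4 rises to a double bond, and C8-C2 drops to a single bond. C7-O9 is drawn double in the ketone and triple in carbon monoxide. C4 and C6 carry no stereo mark on the right.

For both reaction energies the reactant side's energy is taken off the product side's: a difference between the separate, relaxed molecules of the two sides; in this class one molecule becomes two; a single level serves throughout, B3LYP-D3(BJ)/def2-SVP in the gas phase, for geometries and harmonic frequencies too; 298.15 K, every species an ideal gas at 1 atm. This step has an electronic reaction energy of 14.7 kcal/mol; in free energy it stands at -0.1 kcal/mol: a correction of -14.8 kcal/mol. One molecule ends as two, so vibration has turned into free motion: the entropy term alone comes to -12.2 kcal/mol; the remaining -2.6 kcal/mol of the correction comes from zero-point energy and thermal enthalpy. Across all classes, over 8,144 computed steps in which one molecule becomes two (none larger than 24 non-hydrogen atoms), the median of the corrections is -15.1 kcal/mol and four in five fall between -17.1 kcal/mol and -13.3 kcal/mol; for a step whose class is not counted, that gives: electronic reaction energy less 15.1 kcal/mol, margin 2.0 kcal/mol. The margin is too narrow for some kinds of splitting, though, which take off about 18 kcal/mol. In this class by itself 454 steps are counted: a median correction of -14.8 kcal/mol, with four in five from -15.3 kcal/mol to -14.1 kcal/mol; this step lies inside that range. To estimate the reaction energy in free energy of a further step of this class, take 14.8 kcal/mol off its electronic reaction energy and allow 0.7 kcal/mol, as far as that range reaches from the median; neither margin says how accurate a reaction energy is at this level: each measures the spread of the correction. On this step the coarser rule gives -0.4 kcal/mol against -0.1 kcal/mol computed: 0.3 kcal/mol apart, inside the coarser rule's margin of 2.0 kcal/mol. The class's rule on this step: 14.7 kcal/mol less 14.8 kcal/mol gives -0.1 kcal/mol, which is the computed value to the tenth; on this step the class's rule is the closer of the two.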